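Let us put the reaction on the board as drawn: `C[N:5]=[N+:7]=[N-:4].c1coc([C:3]#[CH:9])n1>>C[n:5]1[n:7][n:4][c:3](-c2ncco2)[cH:9]1`. The azide `C[N:5]=[N+:7]=[N-:4]` carries a methyl group on N5, the central N7 bears the formal positive charge, and the terminal N4 bears the formal negative charge. On the alkyne `[CH:9]#[C:3]c1ncco1`, C9 holds a hydrogen and C3 holds the ring. Two bonds form, N5-C9 and N4-C3, and a five-membered ring closes. Our other member keeps the azide and swaps one thing, the group on C3: the oxazol-2-yl ring gives way to the 3,5-difluorophenyl ring of `[CH:9]#[C:3]c1cc(F)cc(F)c1`. The group is bonded directly to C3, an atom that gains a bond, and C9 is the next atom along the alkyne.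

What would one expect from these two rings? The forecaster reasoned that the two fluorines would act mainly through the sigma framework, since they stand meta to the alkyne. It expected their lone pairs to push little into the position bearing C3, and it judged the pi-accepting character of the ring to be only slightly enhanced. It reasoned that the oxazol-2-yl ring would conjugate directly into the alkyne and would lower the accepting orbital of the alkyne. It thought that C3 should become more electrophilic, which would suit the bond to N4, but this premise is mistaken: a conjugated acceptor on C3 makes the far carbon, C9, the electrophilic end of the alkyne. The forecaster expected the oxazol-2-yl member to have the lower barrier, and it guessed a size for the gap.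

Unless something else is named, an energy here is an electronic energy at ωB97M-V/def2-TZVP on geometries from B3LYP-D3(BJ)/def2-SVP in the gas phase and a barrier is counted from the separated molecules. On the order of the two barriers, the blind forecast that the oxazol-2-yl member would have the lower barrier holds: the barrier in electronic energy above the separated molecules at ωB97M-V/def2-TZVP//B3LYP-D3(BJ)/def2-SVP in the gas phase for the oxazol-2-yl member, 18.5 kcal/mol, is lower than that for the 3,5-difluorophenyl member, 19.9 kcal/mol. The blind forecast of 1.5 kcal/mol for the gap by which the oxazol-2-yl member would lie below the other, both barriers taken in electronic energy above the separated molecules at ωB97M-V/def2-TZVP//B3LYP-D3(BJ)/def2-SVP in the gas phase, came out 0.1 kcal/mol too large, which counts as a hit. For the pair on our board, the barrier in electronic energy above the separated molecules at ωB97M-V/def2-TZVP//B3LYP-D3(BJ)/def2-SVP in the gas phase of the 3,5-difluorophenyl member lies 1.4 kcal/mol above that of the oxazol-2-yl member.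

Now we look inside each transition state. The change stands on C3. The next bond to ask about is N4-C3, and N5-C9 comes with it on the same line. N4-C3 at the transition state of the oxazol-2-yl member, 2.30 Å, is longer than N5-C9, 2.12 Å. Over on the other side of the board, N5-C9 at the transition state of the 3,5-difluorophenyl member, 2.14 Å, is shorter than N4-C3, 2.28 Å.

To say how far each bond has come, we need a measure, and ours is this: the bond orders are of Wiberg's kind, in the IAO basis, at B3LYP-D3(BJ)/def2-SVP. The two members are about the same in the N5-C9 distance, the N4-C3 distance, the share of its change in bond order that N5-C9 has made and the share of its change in bond order that N4-C3 has made, all at the transition state. We take each member on its own for progress. At the transition state of the oxazol-2-yl member, N5-C9 and N4-C3 are about equally far along. At the transition state of the 3,5-difluorophenyl member, N5-C9 and N4-C3 are about equally far along. Along the whole path, the transition state is early in both members.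

Where does each step end? The reaction energy in electronic energy between the separate, relaxed molecules of the two sides at ωB97M-V/def2-TZVP//B3LYP-D3(BJ)/def2-SVP in the gas phase for the 3,5-difluorophenyl member, -77.0 kcal/mol, is higher than that for the oxazol-2-yl member, -79.3 kcal/mol. One more comparison stays on the board for us to weigh. Finally, the barrier in electronic energy above the separated molecules at B3LYP-D3(BJ)/def2-SVP in the gas phase for the oxazol-2-yl member, 13.6 kcal/mol, and that for the 3,5-difluorophenyl member, 14.5 kcal/mol, are about the same.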